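`C[C:8](=[CH2:1])[CH-:2][N+:4](c1c(F)c(F)c(F)c(F)c1F)=[CH2:5]`

The bonds to be made and broken lie among C1, C8, C2, N4 and C5 in `C[C:8](=[CH2:1])[CH-:2][N+:4](c1c(F)c(F)c(F)c(F)c1F)=[CH2:5]>>C[C:8]1=[CH:2][N:4](c2c(F)c(F)c(F)c(F)c2F)[CH2:5][CH2:1]1`. As drawn, from left to right, this step is a 1,5-electrocyclisation of a C-vinyl azomethine ylide. On the left stands an open chain of five heavy atoms, in the order C1, C8, C2, N4, C5. Its two ends, C1 and C5, are methylene carbons, each with two hydrogens and no other substituent. C1 is joined to C8 by a double bond, and C5 is joined to N4 by a double bond. Single bonds link C8 to C2 and C2 to N4. The molecule is neutral overall and carries two formal charges: a negative one on C2, which bears one hydrogen, and a positive one on N4. C8 bears a methyl group, and N4 bears a pentafluorophenyl ring, an aryl ring with a fluorine atom on each of the five carbons that are free of nitrogen. On the right stands a neutral five-membered ring built from the five atoms of the chain, one nitrogen and four carbons, with no formal charge on any atom. The new bond is C5-C1, which forms between the two methylene ends and closes the ring. As drawn, no atom leaves its partner, and no bond is lost outright. C1-C8 drops to a single bond, and N4-C5 drops to a single bond. C2-C8 rises to a double bond. The energies are electronic, in the gas phase; the geometries come from B3LYP-D3(BJ)/def2-SVP and stay the same at both levels; by reaction energy is meant the difference between the reactant and the product, each at its lowest located minimum. This step's reaction energy reads -48.2 kcal/mol at B3LYP-D3(BJ)/def2-SVP and -43.8 kcal/mol at B3LYP-D3(BJ)/def2-TZVP: the reaction energy shifts by +4.4 kcal/mol. Over 124 counted steps of this class, the median shift is +2.9 kcal/mol and eight of ten fall between +2.3 kcal/mol and +3.9 kcal/mol; this step, one of those counted, lies over that span. With a further step of this class in hand, add 2.9 kcal/mol to its reaction energy at B3LYP-D3(BJ)/def2-SVP to estimate the one at B3LYP-D3(BJ)/def2-TZVP, with a margin of 1.0 kcal/mol, as far as that span reaches from the median; what the margin covers is the shift's spread among the counted steps, not the error of either level. For this step the rule yields -48.2 kcal/mol plus 2.9 kcal/mol, that is -45.3 kcal/mol; at B3LYP-D3(BJ)/def2-TZVP the calculation gives -43.8 kcal/mol, a gap of 1.5 kcal/mol, outside the margin.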